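The reaction as drawn is `c12n(cnc1cc(OC)c(c2)OC)-c1sc(C#N)[c:3]([O-:8])c1.C[CH2:7][Br:2]>>c12c(cc(c(c1)OC)OC)ncn2-c1c[c:3]([O:8][CH2:7]C)c(C#N)s1.[Br-:2]`: O8-C7 forms and C7-Br2 breaks. What happens here is a substitution of halide by an aryloxide. What can the structures alone establish? C7 is the methylene carbon of the bromoethane, bonded to a methyl group, two hydrogens and Br2. O8 is the oxygen on C3 of the substrate and bears the formal negative charge. C3 belongs to the five-membered ring that contains sulfur, and the ring carbon next to C3 carries the cyano group. Everything beyond that has to be asked. How long is C7-Br2 in the reactant? The bromoethane has C7-Br2 of length 1.97 Å in the path's first minimum. How long are the two changing bonds at the transition state? The computed structure shows O8-C7 at 2.07 Å and C7-Br2 at 2.43 Å in the transition state. And in the product? The ethoxy group there has O8-C7 measuring 1.45 Å at the end of the path. A length alone leaves open how much bonding is present, so a second measure is needed. One definition comes with it: charges and Wiberg bond orders were computed with GFN2-xTB. The saddle point carries a bond order of 0.30 for O8-C7 at the saddle and a bond order of 0.54 for C7-Br2. What about C3-O8, drawn as a single bond on both sides? The same structure has a bond order of 1.37 for C3-O8. Which partner supplies the electrons? The substrate has given up charge at the transition state, and the bromoethane has taken up charge at the saddle point. That leaves two questions of energy: how large is the barrier, and where do the products lie? Both geometries and energies were produced by OrbMol v2 (a neural network potential). Here, the scale is gas-phase free energy (298 K and 1 atm, low modes treated after Grimme), from the separate molecules, unless said otherwise. The computation shows a barrier of 17.8 kcal/mol. The step as a whole comes with a 7.8 kcal/mol reaction energy, between the separated, relaxed molecules of both sides. The path was followed from a single starting conformer. The potential was built to copy ωB97M-V in def2-TZVPD. The uphill reaction energy belongs to the gas phase, where nothing solvates the small halide ion; in a polar solvent such an alkylation as a rule runs downhill.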